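`C/[N:5]=[C:6](\C(F)(F)F)[O:4][c:8]1ccc(-c2ccoc2)cc1`

C8-N5 forms and C8-O4 breaks in this labelled reaction: `C/[N:5]=[C:6](\C(F)(F)F)[O:4][c:8]1ccc(-c2ccoc2)cc1>>C[N:5]([C:6](C(F)(F)F)=[O:4])[c:8]1ccc(-c2ccoc2)cc1`. As drawn, from left to right, this step is a Chapman rearrangement.

The reactant is an imidate with an aryl group on its single-bonded oxygen. The imidate carbon, C6, carries a double bond to N5, a single bond to O4 and a trifluoromethyl group. N5 carries a methyl group beside its double bond to C6, and it has no hydrogen. O4 links C6 to C8, and C8 is a carbon of a six-membered benzene ring. That ring has one further substituent, on the carbon para to C8: a five-membered furan ring, attached through a furan carbon that is not bonded to the furan oxygen.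

The reacting atoms are C8, O4, C6 and N5. C8-O4 breaks, which takes the aryl group off O4. C8-N5 forms, which puts the same aryl group on N5. O4-C6 rises to a double bond, and C6-N5 drops to a single bond. C8 has its two ring neighbours in both structures, and its third partner is the only thing that changes there. The methyl group on N5, the trifluoromethyl group on C6 and the furan ring on the benzene ring are drawn unchanged on both sides of the arrow. No hydrogen changes its place, and reactant and product are isomers.

What is new in the product is an amide: N5 now bears the methyl group, the aryl carbon C8 and the carbonyl carbon C6, and C6 bears O4 as its carbonyl oxygen along with the trifluoromethyl group.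

Counted from the reactant at its lowest located minimum; in this class one molecule passes through the saddle point; all at B3LYP-D3(BJ)/def2-SVP, geometries and harmonic frequencies too, as an ideal gas at 298.15 K and 1 atm. A Gibbs free energy of activation adds to the electronic barrier the changes in zero-point energy, thermal enthalpy and, times minus the temperature, entropy. In electronic energy 43.9 kcal/mol, in free energy 42.8 kcal/mol: this reaction's correction comes to -1.1 kcal/mol. 127 reactions of the class are counted: their median correction is -1.0 kcal/mol, and four of five run from -1.7 kcal/mol to -0.5 kcal/mol; here it lies inside that range. A margin of 0.7 kcal/mol around the electronic barrier less 1.0 kcal/mol took in at least four in five of these reactions: keep it for a further reaction. What the median correction gives here, 42.9 kcal/mol, misses the computed 42.8 kcal/mol by 0.1 kcal/mol: inside the margin.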